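`CC(C)(C)[C:8]#[CH:7].C[BH:6]C>>CC(C)(C)/[CH:8]=[CH:7]/[B:6](C)C`

`Fc1ccc([C:8]#[CH:7])cc1.C[BH:6]C>>C[B:6](C)/[CH:7]=[CH:8]/c1ccc(F)cc1`

The two reactions shown share their class: either one, taken from left to right as drawn, is a hydroboration of an alkyne by a free monomeric borane, boron and hydrogen adding to one side over four centres.

Both reactions have the same borane on the left-hand side: B6 carries two methyl groups and the hydrogen atom H6. Beside it stands a terminal alkyne, in which C7 bears a hydrogen atom and C8 bears the group that distinguishes the two members. The right-hand side of each reaction is a single molecule. It has two bonds that the left-hand side lacks: C7-B6 forms, joining boron to the carbon that bears the alkyne's hydrogen atom, and C8-H6 forms, placing H6 on the neighbouring carbon. B6-H6 breaks. C7-C8, drawn as a triple bond on the left-hand side, is drawn as a double bond on the right-hand side.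

The one group changed from member to member sits on C8, an atom whose bonds change, and it is next to C7. In the tert-butyl member, C8 is bonded on both sides to a carbon bearing three methyl groups. In the 4-fluorophenyl member, C8 is bonded on both sides to one carbon of a six-membered benzene ring, and the fluorine atom stands on the ring carbon opposite that position.

One definition serves both members: right-hand side less left-hand side, taken between the separate, relaxed molecules of the two sides; structures are not part of the comparison: reactants and products are the gas-phase ones in both media; two reaction energies within 1.0 kcal/mol of each other are too close to call; otherwise the more negative one is named as the lower; what is compared throughout is the electronic reaction energy at B3LYP-D3(BJ)/def2-SVP.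

In the gas phase the tert-butyl member shows a reaction energy of -54.0 kcal/mol, the 4-fluorophenyl member one of -55.8 kcal/mol: a difference of 1.8 kcal/mol, and the 4-fluorophenyl member lies lower.

Taken in a conductor-like polarizable continuum model of toluene, the reaction energy is -52.8 kcal/mol in the tert-butyl member's case and -54.9 kcal/mol in the 4-fluorophenyl member's; the two differ by 2.1 kcal/mol, with the 4-fluorophenyl member the lower.

Subtracting the tert-butyl member's reaction energy from the 4-fluorophenyl member's gives the energy of a formal exchange: the 4-fluorophenyl member's reaction forwards, the tert-butyl member's backwards.

Between the gas phase and the conductor-like model of toluene the shifts in reaction energy are +1.2 kcal/mol for the tert-butyl member, +0.9 kcal/mol for the 4-fluorophenyl member; the difference reads -1.8 kcal/mol in the gas phase and -2.1 kcal/mol in the conductor-like model of toluene and so changes by 0.3 kcal/mol.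

From 50 reactions of this class 75 pairs were formed and counted: one reaction energy shifts by 1.1 kcal/mol and a pair's difference by 0.2 kcal/mol (median sizes); in eight pairs out of ten the difference changes by 0.2 kcal/mol at most; a lower member can be named in the gas phase in 50 pairs: in the conductor-like model of toluene the same member is lower in 49, the other in none, and the call is too close in 1; this pair is part of that count.

Given a further pair from this class, the difference in the gas phase is kept as the estimate in the conductor-like model of toluene, with 0.2 kcal/mol either way covering eight cases out of ten; in 49 of the 50 ranked pairs the lower member stays the same; single reaction energies are shifted at least twice as much, 1.1 kcal/mol against 0.2 kcal/mol in the median; whether the continuum model is right in itself, these counts do not say.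

In this pair the difference changes by 0.3 kcal/mol, outside the rule's 0.2 kcal/mol; the ranking is the same both times: the 4-fluorophenyl member lies lower in the gas phase and in the conductor-like model of toluene.

How often such an estimate holds was counted on some computed cases of the class; for further cases it may hold less often.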